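The bonds to be made and broken carry their atom labels in the drawn reaction `O[c:3]1[cH:9][n:7][nH][c:1]1O>>O[C:3]1=[CH:9][N:7]2N[C@:1]21O`. In this step, as in every member of its class, a carbon-nitrogen bond forms, an aromatic carbon-carbon bond becomes a double bond, an aromatic carbon-carbon bond becomes a single bond, two aromatic carbon-nitrogen bonds become single bonds and an aromatic nitrogen-nitrogen bond becomes a single bond; the members are steps that start from one molecule, all from two public data sets and recomputed here. For the class it counts which bonds change and which of them share an atom, nothing else in the molecule; no member has more than 10 non-hydrogen atoms. The reactant is a five-membered ring of three carbons and two adjacent nitrogens. C1 bears a hydroxyl group and is bonded to C3 and to the ring nitrogen that carries hydrogen. C3 bears the second hydroxyl group and is bonded to C9. C9 bears one hydrogen and is bonded to N7, which carries no hydrogen and is bonded to the same hydrogen-bearing nitrogen as C1. C1 and N7 therefore stand one atom apart across the ring. The new bond C1-N7 forms between them. C1-C3 drops to a single bond, C3-C9 rises to a double bond, and C9-N7 drops to a single bond. The product is a fused pair of rings that share C1-N7: a three-membered ring closed through the hydrogen-bearing nitrogen and a four-membered ring closed through C3 and C9. C1 now bears its hydroxyl group and single bonds to C3, N7 and that nitrogen, N7 bears three single bonds, and C3 and C9 are the ends of the double bond, with the hydroxyl group on C3 and the hydrogen on C9. One level throughout, B3LYP-D3(BJ)/def2-SVP, gas phase, geometries and harmonic frequencies included; in this class one molecule passes through the saddle point; each barrier is taken from the minimum at the reactant end of the path. A barrier with zero-point energy is the electronic barrier plus the change in the energy that vibrations retain at absolute zero. This step's barrier is 97.0 kcal/mol in electronic energy and 94.3 kcal/mol with zero-point energy: a correction of -2.7 kcal/mol. The class is counted over 54 steps: their median correction is -2.9 kcal/mol, and four in five of them fall between -3.4 kcal/mol and -2.2 kcal/mol; the step told here lies inside that range. The rule to carry over: electronic barrier less 2.9 kcal/mol gives the barrier with zero-point energy, within 0.7 kcal/mol for at least four in five counted steps. On this step the rule predicts 94.1 kcal/mol, the calculation finds 94.3 kcal/mol, 0.2 kcal/mol away, inside the margin.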